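`C[C:9]([CH:2]=[CH2:4])=[CH2:1].C1CC1[CH:7]=[O:5]>>C[C:9]1=[CH:2][CH2:4][C@H:7](C2CC2)[O:5][CH2:1]1`

`O=C[C:9]([CH:2]=[CH2:4])=[CH2:1].C1CC1[CH:7]=[O:5]>>O=C[C:9]1=[CH:2][CH2:4][C@H:7](C2CC2)[O:5][CH2:1]1`

Each of the two reactions drawn here, read from left to right, is a hetero-Diels-Alder reaction of a diene with a heterodienophile.

Both reactions share one heterodienophile, cyclopropanecarbaldehyde, in which C7 carries the cyclopropyl ring and a hydrogen and is double-bonded to O5. Both also share a four-carbon diene skeleton, with the terminal methylene carbons C1 and C4 and the inner carbons C9 and C2. In the methyl member this diene is isoprene; in the formyl member it is butadiene bearing an aldehyde group. In each reaction two bonds form: C4-C7 and C1-O5. The C7-O5 bond drops to a single bond, C9-C1 and C4-C2 each drop to a single bond, and C2-C9 rises to a double bond. The one group that is changed stands on C9: methyl in the methyl member, formyl in the formyl member. C9 forms no new bond of its own; it is an inner diene carbon, directly bonded to C1, the atom that takes up the new bond to O5. Each product is a six-membered ring of C9, C2, C4, C7, O5 and C1, with one ring oxygen and a double bond between C2 and C9. In that ring C7 is a stereocentre bearing the cyclopropyl ring, and C9 bears the methyl or formyl group.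

A barrier means, for both members, the height above the separated molecules; the geometries come from B3LYP-D3(BJ)/def2-SVP for both levels; at 1.0 kcal/mol or less a gap counts as too close to call; the barriers are told in electronic energy, in the gas phase. At B3LYP/def2-SVP the calculation gives 32.7 kcal/mol for the methyl member and 27.2 kcal/mol for the formyl member; between the two lies a gap of 5.5 kcal/mol, the formyl member being the lower. The methyl member comes to a barrier of 25.4 kcal/mol at B3LYP-D3(BJ)/def2-SVP, the formyl member to one of 19.5 kcal/mol, a gap of 5.9 kcal/mol with the formyl member as the lower. The methyl member's barrier moves by -7.3 kcal/mol from B3LYP/def2-SVP to B3LYP-D3(BJ)/def2-SVP, the formyl member's by -7.7 kcal/mol; the gap, the formyl member's barrier less the methyl member's, goes from -5.5 kcal/mol to -5.9 kcal/mol: a move of 0.4 kcal/mol. Across 509 counted pairs of 516 reactions in this class, the same change of level moves a barrier by 7.2 kcal/mol in the median and a pair's gap by 0.3 kcal/mol, sizes without sign; eight of ten gaps move by 0.8 kcal/mol or less; 349 of the pairs have a gap that is called at B3LYP/def2-SVP: at B3LYP-D3(BJ)/def2-SVP the order is kept in 322 of these, turned round in 2 and too close to call in 25; this pair is among those counted. As for a further pair of this class, the gap at B3LYP-D3(BJ)/def2-SVP is usually found within 0.8 kcal/mol of the gap at B3LYP/def2-SVP; against a gap's 0.3 kcal/mol, a barrier's own median move is 7.2 kcal/mol: twice as much or more; none of these numbers says how accurate either level is. Worked on this pair: a move of 0.4 kcal/mol, within the 0.8 kcal/mol that eight of ten keep; the order of the two holds, with the formyl member the lower at B3LYP/def2-SVP as at B3LYP-D3(BJ)/def2-SVP.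

How often such an estimate holds was counted on some computed cases of the class; for further cases it may hold less often.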